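`CC(=O)[C:3](=[CH2:6])[CH2:8][S:2][C:4]#[N:7]>>CC(=O)[C:3]([CH2:6][N:7]=[C:4]=[S:2])=[CH2:8]`

`O=C[C:3](=[CH2:6])[CH2:8][S:2][C:4]#[N:7]>>O=C[C:3]([CH2:6][N:7]=[C:4]=[S:2])=[CH2:8]`

The pair shown is made of two reactions of a single class: from left to right as drawn, a [3,3]-sigmatropic rearrangement of an allylic cyanate or thiocyanate to an isocyanate or isothiocyanate each time.

The acetyl member and the formyl member have the same labelled atoms, joined the same way. On the left-hand side of each stands an allylic thiocyanate: C3 carries a double bond to C6 and a single bond to C8, and C8 holds S2, which is joined to C4, with C4 triply bonded to N7. On the right-hand side of each stands an allylic isothiocyanate, with N7 on C6 and C4 between N7 and S2. The right-hand side has the new bond N7-C6, and S2-C8 is gone. C4-S2 rises to a double bond, N7-C4 goes from triple to double, C8-C3 rises to a double bond and C3-C6 drops to a single bond. The one group changed is the group on C3: acetyl in the acetyl member, formyl in the formyl member. On both sides it sits on C3 itself, an atom whose bonds change.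

The same structures, optimised at B3LYP-D3(BJ)/def2-SVP, are used for both kinds of energy, and the harmonic frequencies come from that level; only the kind of energy changes; level and medium stay B3LYP-D3(BJ)/def2-SVP and the gas phase; which member has the lower, that is the more negative, reaction energy is said only for differences above 1.0 kcal/mol; a reaction energy is, for both members, the difference between the reactant and the product, each at its lowest located minimum, left-hand side subtracted from right-hand side; zero-point correction means adding, for each molecule, the energy that its harmonic vibrations keep at absolute zero.

In electronic energy the acetyl member shows a reaction energy of -11.6 kcal/mol, the formyl member one of -10.1 kcal/mol: the acetyl member is lower in reaction energy by 1.5 kcal/mol.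

In the zero-point-corrected energy, -10.9 kcal/mol is computed as the reaction energy of the acetyl member, -9.2 kcal/mol as that of the formyl member; the two differ by 1.7 kcal/mol, with the acetyl member the lower.

On paper, the formyl member's reaction forwards and the acetyl member's backwards add up to an exchange, whose energy is the formyl member's reaction energy less the acetyl member's.

On going from electronic energy to the zero-point-corrected energy the reaction energy of the acetyl member shifts by +0.7 kcal/mol, the one of the formyl member by +0.9 kcal/mol; the difference was +1.5 kcal/mol and becomes +1.7 kcal/mol: a change of 0.2 kcal/mol.

The count for this class covers 205 pairs built from 147 reactions: signs aside, the median is 0.4 kcal/mol for a reaction energy's shift and 0.2 kcal/mol for a difference's change, and 0.4 kcal/mol bounds the change in eight pairs out of ten; of 151 pairs with a lower member in electronic energy, that member is still the lower in the zero-point-corrected energy in 148, the other one in none, and the call is too close in 3; this pair was itself counted.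

If the pair is a new one of this class, take the difference as it stands in electronic energy and use that value in the zero-point-corrected energy: eight pairs out of ten stay within 0.4 kcal/mol; of the 151 ranked pairs the ranking survives in 148; single reaction energies are shifted at least twice as much, 0.4 kcal/mol against 0.2 kcal/mol in the median; whether the harmonic treatment is right in itself, these counts do not say.

Held against that rule, this pair's difference changes by 0.2 kcal/mol, within the rule's 0.4 kcal/mol; the acetyl member stays the lower member, in electronic energy and in the zero-point-corrected energy.

How often such an estimate holds was counted on some computed cases of the class; for further cases it may hold less often.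

With the geometries unchanged, a better level, ωB97M-V/def2-TZVP, gives electronic reaction energies of -3.3 kcal/mol for the acetyl member and -1.9 kcal/mol for the formyl member.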